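`C[C@@H:2](Cc1ccccc1)[C:6](=O)[CH:8]=[N+:4]=[N-:3]>>C[C@@H:2](Cc1ccccc1)[CH:8]=[C:6]=O.[N:4]#[N:3]`

`C[C@@H:2](C1OCCO1)[C:6](=O)[CH:8]=[N+:4]=[N-:3]>>C[C@@H:2](C1OCCO1)[CH:8]=[C:6]=O.[N:4]#[N:3]`

Each of the two reactions drawn here, read from left to right, is a Wolff rearrangement.

In the benzyl member and the 1,3-dioxolan-2-yl member alike, the starting molecule is a diazo ketone in which the ketone carbon C6 carries its oxygen, the stereocentre C2 and the diazo carbon C8. C8 bears one hydrogen and is bonded to N4, which has the formal positive charge; N4 is bonded to the terminal N3, which has the formal negative charge. C2 bears a hydrogen and a methyl group in both molecules. The bond changes as drawn are also common to both: C8-N4 breaks, C2-C6 breaks, and the new bond C2-C8 forms. C6-C8 rises to a double bond, and N4-N3 becomes the triple bond of dinitrogen. One group is changed, the remaining substituent on C2. In the benzyl member it is a methylene unit carrying a phenyl ring; in the 1,3-dioxolan-2-yl member it is a saturated five-membered ring of three carbons and two oxygens, attached through the carbon between the two oxygens. This group stands directly on C2, an atom at which one bond forms and another breaks. Each member gives dinitrogen and a ketene that has C2 on C8.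

The numbers compared are barriers at B3LYP-D3(BJ)/def2-SVP in the gas phase; the two barriers have the same kind of zero: the reactant at its lowest located minimum; each structure is optimised at B3LYP-D3(BJ)/def2-SVP, and the harmonic frequencies are computed on it at the same level; a gap is called only where it is larger than 1.0 kcal/mol; for the free energies every molecule counts as an ideal gas at 1 atm and 298.15 K.

In electronic energy the calculation gives 41.6 kcal/mol for the benzyl member and 43.2 kcal/mol for the 1,3-dioxolan-2-yl member; between the two lies a gap of 1.6 kcal/mol, the benzyl member being the lower.

For the benzyl member the barrier in free energy is 38.2 kcal/mol, for the 1,3-dioxolan-2-yl member it is 36.9 kcal/mol, a gap of 1.3 kcal/mol with the 1,3-dioxolan-2-yl member as the lower.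

Between electronic energy and free energy the two barriers move by -3.4 kcal/mol (the benzyl member) and -6.3 kcal/mol (the 1,3-dioxolan-2-yl member); with its sign, as the 1,3-dioxolan-2-yl member's barrier less the benzyl member's, the gap reads +1.6 kcal/mol and then -1.3 kcal/mol: a move of 2.9 kcal/mol.

Across 65 counted pairs of 69 reactions in this class, barriers move by 5.0 kcal/mol in the median, gaps by 1.0 kcal/mol, each taken without its sign; in eight of ten pairs the gap moves by 1.9 kcal/mol at most; of the 24 pairs with a called gap in electronic energy the order is the same in free energy for 16, the other way round for 1 and too close to call for 7; this pair is among those counted.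

As for a further pair of this class, carry the gap over from electronic energy to free energy unchanged and allow 1.9 kcal/mol, which covers eight cases of ten; a single barrier is another matter: its median move, 5.0 kcal/mol, is at least twice the gap's, 1.0 kcal/mol; what is counted is what the change of the kind of energy does to a pair's gap, not the error of the harmonic treatment.

Worked on this pair: a move of 2.9 kcal/mol, beyond the allowance of 1.9 kcal/mol; the order of the two turns round, from the benzyl member as the lower in electronic energy to the 1,3-dioxolan-2-yl member in free energy.

How often such an estimate holds was counted on some computed cases of the class; for further cases it may hold less often.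

On the same geometries the more reliable ωB97M-V/def2-TZVP gives electronic barriers of 33.3 kcal/mol for the benzyl member and 31.6 kcal/mol for the 1,3-dioxolan-2-yl member. By those values the 1,3-dioxolan-2-yl member has the lower barrier, the reverse of the order found above.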